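Begin at the reactant end of the path, where every bond still stands as drawn. You have two molecules in front of you, `CC(=O)/[CH:9]=[N+:2](/C)[O-:5]` and `CO/[CH:1]=[CH:3]/C`, and the whole step reads `CC(=O)/[CH:9]=[N+:2](/C)[O-:5].CO/[CH:1]=[CH:3]/C>>CO[C@@H:1]1[O:5][N:2](C)[C@@H:9](C(C)=O)[C@H:3]1C`. The step drawn here, read from left to right, is a 1,3-dipolar cycloaddition of a nitrone to an alkene.

Look at the first molecule. C9 carries the carbonyl group and a double bond to N2. N2 bears a methyl group and O5, with a formal plus charge on N2 and a formal minus charge on O5. Which atoms are the ends of this chain? C9 and O5, with N2 between them. Now the second molecule. C1 carries the methoxy group, C3 carries a methyl group, and a double bond joins the two.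

What has to change? Two bonds form. C9-C3 forms, O5-C1 forms, C9-N2 drops to a single bond, and C3-C1 drops to a single bond. The product is a ring of five atoms. Walk round it and you pass C1, O5, N2, C9 and C3. You will see that C1 now holds two oxygens, O5 and the methoxy oxygen. C9 keeps its carbonyl group, C3 keeps its methyl group, and the drawing of the product has no formal charges left. The calculated path is exo, with the carbonyl group on C9 turned s-trans to the C9-N2 double bond.

That leaves three things open for you. Where on the path is the transition state, how high is the barrier, and how far have the two forming bonds come at that point? You need two conventions for the answers. The setting, unless another is named: electronic energy, B3LYP-D3(BJ)/def2-SVP, the gas phase, with a barrier measured from the complex of the two partners. For the bonds, by bond order is meant the Wiberg bond order in the IAO basis, by charge the IAO charge.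

Where does the transition state lie? The transition state comes at 46% of the stretch of the path in which the bonds change. Turn to C9-C3 and O5-C1 at that place: at 46% of the stretch of the path in which the bonds change, the electronic energy at B3LYP-D3(BJ)/def2-SVP in the gas phase is 17.4 kcal/mol above the complex of the two partners, with C9-C3 at 2.18 Å (bond order 0.39), O5-C1 at 2.12 Å (0.33).

How high is the barrier? The climb comes out as a 17.4 kcal/mol barrier in electronic energy above the complex of the two partners at B3LYP-D3(BJ)/def2-SVP in the gas phase. Beside it stands a 20.1 kcal/mol barrier in electronic energy above the complex of the two partners at ωB97M-V/def2-TZVP//B3LYP-D3(BJ)/def2-SVP in the gas phase.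

How far have the two forming bonds come? Early or late is judged here by the bond orders: on average the two forming bonds have come 38% of their way at the transition state (early under 40%, late over 60%), which makes it early; the place on the way, in per cent of the stretch, is a second measure. The path has a single stage.

Now look once more at C9-C3 and O5-C1: at 96% of the stretch of the path in which the bonds change, the electronic energy at B3LYP-D3(BJ)/def2-SVP in the gas phase is 13.8 kcal/mol below the complex of the two partners, with C9-C3 at 1.64 Å (bond order 0.91), O5-C1 at 1.56 Å (0.85).

Note that the point at 96% of that stretch is not the path's end: its energy stands 7.9 kcal/mol above the minimum at the product end of the path. The step has a reaction energy of -21.7 kcal/mol in electronic energy between the minima at the two ends of the path at B3LYP-D3(BJ)/def2-SVP in the gas phase. Endo and exo go by the alkene's methyl group here, and not by its ether group. For steps of this kind the more reliable ωB97M-V/def2-TZVP puts the reaction energy about 7 kcal/mol lower than B3LYP-D3(BJ)/def2-SVP does, which would make it about -29 kcal/mol for this step.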